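`C[B:1](C)[O:3][CH:7]=[CH2:4].CC[CH:8]=[O:5]`

Take the ring of atoms in which the bonds change: B1, O3, C7, C4, C8 and O5, six atoms in all. Here is the step as drawn: `C[B:1](C)[O:3][CH:7]=[CH2:4].CC[CH:8]=[O:5]>>CC[C@H:8]([CH2:4][CH:7]=[O:3])[O:5][B:1](C)C`. The step drawn here, read from left to right, is an aldol addition of a boron enolate to an aldehyde over a ring of six in which boron passes from the enolate's oxygen to the aldehyde's.

What do you have on the left? Two molecules. The enolate has a vinyl group on O3, with C4 as its methylene end and C7 as the carbon that bears the oxygen, and you will find two methyl groups on B1. Its partner is propanal, whose carbonyl carbon C8 bears an ethyl group and a hydrogen, with O5 as the carbonyl oxygen. And on the right? You have one molecule, an open chain, and it is an aldehyde too, though now the carbonyl oxygen is O3 on C7. Which bonds are new? C4-C8 forms, joining the methylene end of the enolate to the carbonyl carbon of propanal, and B1-O5 forms. Which bond is gone? O3-B1 breaks. And the double bonds of the left side? C4-C7 drops to a single bond, O5-C8 drops to a single bond, and C7-O3 rises to a double bond. What is new at C8? It is drawn as a stereocentre in the product, with one configuration given.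

The class is one in which two molecules become one; a single level serves throughout, B3LYP-D3(BJ)/def2-SVP in the gas phase, for geometries and harmonic frequencies too; for both reaction energies the reactant side's energy is taken off the product side's: a difference between the separate, relaxed molecules of the two sides. For this step the calculation gives a reaction energy of -26.7 kcal/mol in electronic energy and of -23.3 kcal/mol with zero-point energy: its correction is +3.4 kcal/mol. Zero-point energy is what vibrations hold even at absolute zero; where two molecules join, part of their translation and rotation turns into new vibrations, which add to the product side's zero-point energy. Over all 22,029 computed steps in which two molecules become one, whatever their class, none larger than 28 non-hydrogen atoms, the corrections have their median at +4.5 kcal/mol; +3.4 kcal/mol to +5.6 kcal/mol holds four in five; for a step whose class is not counted, that gives: electronic reaction energy plus 4.5 kcal/mol, margin 1.1 kcal/mol. That margin comes from the classes counted, most of them cycloadditions, and holds less often outside them. Within the class, over 54 counted steps, the correction has its median at +4.2 kcal/mol; +3.5 kcal/mol to +4.8 kcal/mol holds four of five; this step's own correction lies under that range. To estimate the reaction energy with zero-point energy of a further step of this class, add 4.2 kcal/mol to its electronic reaction energy and allow 0.7 kcal/mol (how far that range reaches from its median); it is the correction's spread that the margin measures: how accurate the reaction energy is at this level is another matter. The coarser rule, worked on this step, gives -22.2 kcal/mol where the calculation has -23.3 kcal/mol: 1.1 kcal/mol apart, inside the coarser rule's margin of 1.1 kcal/mol. With the class known, -26.7 kcal/mol plus 4.2 kcal/mol comes to -22.5 kcal/mol, which leaves 0.8 kcal/mol to the computed -23.3 kcal/mol, outside the class's margin of 0.7 kcal/mol; the nearer estimate is the class's.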